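Start where nothing has changed yet and take stock of what is there. One partner is `C=CC[N+:8](=[CH2:1])[O-:9]`. Its methylene carbon C1 is drawn with a double bond to N8, N8 carries a formal positive charge and an allyl group, and O9 carries a formal negative charge. The other partner is `C1CC1[CH:2]=[CH2:6]`, a vinyl group on a cyclopropane. C2 is the alkene carbon that bears the three-membered ring, and C6 is the free methylene end.

The product is `C=CC[N:8]1[CH2:1][CH2:6][C@@H:2](C2CC2)[O:9]1`. Reading it against the two partners gives the list of changes. C1-C6 forms. O9-C2 forms. C1-N8 drops to a single bond, and C6-C2 drops to a single bond. The product contains a saturated ring of five atoms, with the cyclopropyl group on the carbon next to oxygen. The allyl group on N8 and the cyclopropane are drawn the same on both sides.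

A drawing says nothing about distances or energies, so several things have to be asked. How far apart are the bonding atoms at the start of the stretch in which the bonds change? Where on that stretch does the transition state lie? How high is it? How many stages does the path have?

Two conventions must be fixed beforehand. On energies: energies are given in electronic energy at B3LYP-D3(BJ)/def2-SVP in the gas phase, unless something else is named, and a barrier is counted from the complex of the two partners. On bonding: by bond order is meant the Wiberg bond order in the IAO basis.

Now to the reactant end, where the things to look at are the two gaps that have to close, from C1 to C6 and from O9 to C2. In the calculation, 4% into the stretch of the path in which the bonds change, the electronic energy at B3LYP-D3(BJ)/def2-SVP in the gas phase stands at 6.0 kcal/mol above the complex of the two partners; C1-C6 is 2.74 Å long (bond order 0.06), O9-C2 is 2.60 Å long (0.06).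

The next thing to know is where the top of the path is. The search for the saddle point answers that the transition state comes at 47% of the stretch of the path in which the bonds change. There the reacting atoms form a ring of five atoms, in the endo arrangement. Judged by how far the bond changes have come, the transition state is early.

What do the same two contacts look like close to that place? Computed along the path, 51% into the stretch of the path in which the bonds change, the electronic energy at B3LYP-D3(BJ)/def2-SVP in the gas phase stands at 15.2 kcal/mol above the complex of the two partners; C1-C6 is 2.09 Å long (bond order 0.48), O9-C2 is 2.17 Å long (0.35).

A sceptic also asks where each new bond reaches its midpoint. For the carbon-carbon contact, C1-C6 is half changed at 52% of the stretch of the path in which the bonds change. For the contact to oxygen, O9-C2 is half changed at 60% of that stretch. As to the number of stages, the path has a single stage.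

That leaves the height. The optimised saddle point has a barrier in electronic energy above the complex of the two partners at B3LYP-D3(BJ)/def2-SVP in the gas phase that comes to 15.4 kcal/mol. One functional is one model, and a second one on the same geometries returns a barrier in electronic energy above the complex of the two partners at ωB97M-V/def2-TZVP//B3LYP-D3(BJ)/def2-SVP in the gas phase that comes to 18.6 kcal/mol.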